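How far along its path does the saddle point lie in `c1cc(-c2ccncc2)c[c:9]([N+:5]#[C-:6])c1>>c1cc(-c2ccncc2)c[c:9]([C:6]#[N:5])c1`, and where does that stand among steps of its kind?

Start with the two bonds that have to change: C9-C6 forms and C9-N5 breaks. The step drawn here, read from left to right, is a rearrangement of an isocyanide to a nitrile.

Now let us read the two structures slowly, beginning on the left. The reactant is built from a benzene ring and a pyridine ring, both six-membered, linked by one single bond between a carbon of each. On the pyridine ring, the linking carbon stands opposite the ring nitrogen, and that nitrogen bears no other group. On the benzene ring, C9 is the carbon that carries the isocyanide group, and one ring carbon separates C9 from the carbon that carries the pyridine ring. C9 has two ring neighbours, and each of them bears a hydrogen. Those two ring carbons are what stands next to the reacting atoms on the ring side.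

The isocyanide group is a chain of two atoms. N5 is bonded to C9 and, by a triple bond, to C6. As drawn, N5 carries a formal positive charge and C6 a formal negative charge. C6 is the end of the chain, bonded to N5 alone. Neither N5 nor C6 bears a hydrogen or any other substituent.

On the right, the product has the same two rings, the same link between them and the same atoms in all. C9 now carries C6, and N5 is the end of the chain, bonded to C6 alone by a triple bond. The two formal charges are gone from the drawing, and the nitrile group is neutral as written.

So the two-atom group stays intact across the step and turns end for end on C9. A triple bond joins its two atoms on both sides of the arrow. Counting neighbours makes the change plain: C9 has three neighbours on each side, N5 goes from two neighbours to one, and C6 goes from one neighbour to two. C9 keeps its two ring bonds, and both rings are drawn alike on each side. All the change in bonding sits at the three atoms C9, N5 and C6.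

Energies are electronic, at B3LYP-D3(BJ)/def2-SVP in the gas phase, counted from the minimum at the reactant end of the path; how far a bond has come means the share made of its change in Wiberg bond order between the path's two ends. 42.2 kcal/mol is the barrier, -19.1 kcal/mol the reaction energy. At the saddle point C9-C6 measures 1.64 Å (bond order 0.68) and C9-N5 measures 1.78 Å (bond order 0.45). 60%: so far, on the mean, the two forming and breaking bonds have come at the saddle point; over 195 steps of the class, computed alike, the median is 61%, and the middle eight tenths run from 53% to 62%: this step lies inside that span. Three classes, computed alike and ordered by their median reaction energies, each with that median and, behind it, the median of how far the bonds have come at its saddle points: a loss of carbon dioxide from a dioxazolone to an isocyanate (the Lossen type), 65 steps: -46.0 kcal/mol, 45%; this step's class, 195 steps: -19.3 kcal/mol, 61%; a Nazarov cyclisation, 34 steps: -2.8 kcal/mol, 45%. In this step's class the bonds have come within 8 points of the class's median in eight of ten or more of the steps: so much to allow for on a next step of the class.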